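Begin with me at the reactant end of the path, before any bond has started to change, and look at what is drawn: `C[C:9](=[CH2:3])[C:5](C)=[O:1].C1C[CH:6]=[CH:2]O1>>C[C:9]1=[C:5](C)[O:1][C@H:2]2OCC[C@H:6]2[CH2:3]1`. The step drawn here, read from left to right, is a hetero-Diels-Alder reaction of a heterodiene with an alkene.

What do you have on the left? The heterodiene is `C[C:9](=[CH2:3])[C:5](C)=[O:1]`. Read it along its chain of four atoms: C3 is a methylene end, doubly bonded to C9; C9 is singly bonded to C5; and C5 is doubly bonded to O1. So the heterodiene has one end on carbon, at C3, and the other on oxygen, at O1. The alkene is `C1C[CH:6]=[CH:2]O1`. It is a ring of five atoms: one oxygen, two methylene groups and the two carbons of the double bond. Those two carbons are C6 and C2.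

What sits on the reacting atoms? C3 bears two hydrogens. C9 carries a methyl group, and C5 carries a methyl group too, beside its oxygen O1. On the alkene, C2 bears one hydrogen and is bonded directly to the ring oxygen. C6 bears one hydrogen and is bonded to a ring methylene group.

Which bonds change? Two bonds form. C3-C6 is a new bond that joins the methylene end of the heterodiene to the alkene carbon next to the ring methylene group. O1-C2 is a new bond that joins the carbonyl oxygen to the alkene carbon that carries the ring oxygen. Around the chain, C3-C9 drops to a single bond, C9-C5 rises to a double bond, and C5-O1 drops to a single bond. In the alkene, C6-C2 drops to a single bond.

What do you hold at the right-hand end? The product is `C[C:9]1=[C:5](C)[O:1][C@H:2]2OCC[C@H:6]2[CH2:3]1`. Two rings share C2 and C6. The new ring has six atoms, O1, C2, C6, C3, C9 and C5, and its double bond carries the two methyl groups. C2 now has two oxygens on it, O1 and the ring oxygen. The transition state of this step is endo, with the reacting atoms in a ring of six atoms.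

Counted from the complex of the two partners, the energies are electronic, at B3LYP-D3(BJ)/def2-SVP in the gas phase; how far a bond has come is measured by the share made of its change in Wiberg bond order from end to end of the path. The step has a barrier of 19.6 kcal/mol and a reaction energy of -25.9 kcal/mol. The saddle point in numbers: C3-C6 1.97 Å (bond order 0.51) and O1-C2 2.35 Å (bond order 0.19). At the saddle point the two forming bonds have come 35% of their way on the mean; its class, 165 steps computed alike, has a median of 35%, with eight of ten from 28% to 42%: this step lies inside that span. These steps split at their median reaction energy, -29.0 kcal/mol: the more downhill half has its saddle points at a median of 30%, the other half at 39%: in this class the bonds have come less far at the saddle points of the more downhill steps; this step is of the less downhill half. Its class beside two others computed alike, in the order of their median reaction energies; each gives that median and the median of how far the bonds have come at the saddle points: a diimide reduction of an alkene, 222 steps: -71.4 kcal/mol, 21%; this step's class, 165 steps: -29.0 kcal/mol, 35%; a loss of dihydrogen from a cyclohexa-1,4-diene to an arene, 45 steps: -3.4 kcal/mol, 47%. Over the steps of this step's class the bond in C3-C6's place is the further along at the saddle point in 63 of every 100, the one in O1-C2's place in 0; in 37 the two are level or no call can be made; in this step C3-C6 is the further along. On a next step of this step's class allow for 7 points to either side of the class's median: eight of ten or more of its steps lie within that; less far the more downhill that next step is.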